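The starting molecule is `O=[N+]([O-])/[CH:1]=[CH:3]/[O:2][CH2:9][CH:7]=[CH2:5]`. A nitro group sits on C1, which is doubly bonded to C3. C3 carries the ether oxygen O2, and O2 is tied through the methylene carbon C9 to a vinyl unit made of C7 and the terminal carbon C5. Counting from C1 through C3, O2, C9 and C7 to C5 gives a chain of six atoms with a double bond at each end.

The product is `O=[N+]([O-])[C@@H:1]([CH2:5][CH:7]=[CH2:9])[CH:3]=[O:2]`. Here C1 still holds the nitro group, and it now also holds the allyl chain through C5, while C3 and O2 have become an aldehyde. So one bond forms, C1-C5, and one bond breaks, O2-C9. Around them, C3-O2 rises to a double bond and C9-C7 rises to a double bond. C1-C3 drops to a single bond, and C7-C5 drops to a single bond. At the transition state the reacting atoms form a ring of six atoms, in a chair shape.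

Three things are open. Where on the way does the transition state lie? How high is it? And do the making of the carbon-carbon bond and the breaking of the carbon-oxygen bond run side by side, or one after the other?

Two conventions are needed to follow the path. On energies, what follows is electronic energy at B3LYP-D3(BJ)/def2-SVP in the gas phase wherever nothing else is named, with each barrier counted from the minimum at the reactant end of the path. On the bonds, the bond orders are of Wiberg's kind, in the IAO basis.

What do the two ends of the chain and the ether link look like on the reactant side of the summit? In the calculation, 26% into the stretch of the path in which the bonds change, the electronic energy at B3LYP-D3(BJ)/def2-SVP in the gas phase stands at 24.6 kcal/mol above the minimum at the reactant end of the path; C1-C5 is 2.49 Å long (bond order 0.14), O2-C9 is 1.77 Å long (0.61).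

Where does the summit itself come? On the computed path, the transition state comes at 41% of the stretch of the path in which the bonds change.

How high is it? The path's own top corresponds to a 27.1 kcal/mol barrier in electronic energy above the minimum at the reactant end of the path at B3LYP-D3(BJ)/def2-SVP in the gas phase. A second treatment on the same geometries yields a 31.8 kcal/mol barrier in electronic energy above the minimum at the reactant end of the path at ωB97M-V/def2-TZVP//B3LYP-D3(BJ)/def2-SVP in the gas phase.

Which of the two bonds moves ahead of the other? As for the sequence, along the path C1-C5 lags behind O2-C9.

What remains is the product end, where the thing to look at is the contact between the nitro-bearing carbon and the former vinyl terminus, and the gap between the oxygen and its former methylene partner. There, 99% into the stretch of the path in which the bonds change, the electronic energy at B3LYP-D3(BJ)/def2-SVP in the gas phase stands at 0.3 kcal/mol below the minimum at the reactant end of the path; C1-C5 is 1.66 Å long (bond order 0.89), O2-C9 is 2.43 Å long (0.04).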